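The bonds to be made and broken are read off the reaction `c1(C=O)c(O)c[n:1]cc1OCc1cccnc1-c1n(ncc1)C(C)C.[CH3:7][Cl:3]>>n1c(-c2ccnn2C(C)C)c(COc2c[n+:1]([CH3:7])cc(O)c2C=O)ccc1.[Cl-:3]`: N1-C7 forms and C7-Cl3 breaks. What happens here is an SN2 attack on an alkyl halide by the ring nitrogen of a pyridine-type ring. On the left stand two neutral molecules, the substrate and the chloromethane. On the right N1 carries a formal positive charge and the methyl group of C7, and Cl3 stands alone as chloride. The hydroxyl group, the aldehyde group and the ether oxygen on the ring of N1 keep their bonds on both sides.

How high is the saddle point between these two sides? Does that height stay one number when the kind of energy changes? And does it stay one number when the zero of the count moves?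

For the numbers in this discussion, barriers count from the separated molecules, in gas-phase electronic energy, where nothing else is named. Energies and coordinates were computed with a neural network potential named OrbMol v2. For the step as drawn, the computation shows a barrier that comes to 32.9 kcal/mol above the isolated molecules, in electronic energy. One initial conformer underlies the barrier.

In the treatment of low modes after Grimme, each vibration's entropy lies between that of a harmonic oscillator and that of a free rotor, the softer the vibration, the closer to the rotor, while zero-point energy and enthalpy stay harmonic. The barrier counted from the separated molecules goes up by 11.9 kcal/mol once free energy (298 K and 1 atm, Grimme's treatment of low modes) takes the place of electronic energy. The free-energy figure for the step is a barrier that comes to 44.8 kcal/mol above the separated molecules, in free energy.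

Where does the count begin? Two partners offer two zeros: the molecules taken apart, and the minimum that they form as a pair. From the two partners' complex the electronic barrier is 2.3 kcal/mol higher than from the separated molecules. On the second zero the computation returns a barrier that comes to 35.2 kcal/mol above the complex of both partners, in electronic energy. Its free-energy counterpart is a barrier that comes to 37.8 kcal/mol above the complex of both partners, in free energy. The potential approximates ωB97M-V/def2-TZVPD.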